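The bonds to be made and broken are read from the drawing of the step, `CC[C@@H:7]1[CH:4]=[CH:3][S:5]1>>CC/[CH:7]=[CH:4]/[CH:3]=[S:5]`. As drawn, from left to right, this step is a four-electron ring opening of a 2H-thiete. S5-C7 breaks, and it is the one bond lost outright. S5-C3 rises to a double bond, C3-C4 drops to a single bond, and C4-C7 rises to a double bond. In the reactant, S5, C3, C4 and C7 make up a four-membered ring, with the double bond between C3 and C4. C7 is the stereocentre of that ring: it carries an ethyl group and a hydrogen, while C3 and C4 carry one hydrogen each. The product is an open chain: S5 now stands terminal, bonded to C3 alone, and the double bond at C7 is drawn E. Counted from the reactant at its lowest located minimum: electronic energies, gas phase, geometries from B3LYP-D3(BJ)/def2-SVP throughout. From B3LYP/def2-SVP to B3LYP-D3(BJ)/def2-SVP this step's barrier goes from 20.7 kcal/mol to 21.3 kcal/mol: by +0.6 kcal/mol. Computed alike, 106 steps of its class show a median move of +0.2 kcal/mol; eight of ten moves range from -0.5 kcal/mol to +0.7 kcal/mol: this step lies inside that span. At +0.2 kcal/mol the class's median move adds little, so the allowance matters most; the B3LYP-D3(BJ)/def2-SVP barrier of a next step computed alike is estimated from its B3LYP/def2-SVP barrier by adding the class's median, and 0.7 kcal/mol is the allowance: in eight of ten cases or more a counted step stayed within the allowance. By themselves this step's two barriers differ by 0.6 kcal/mol; the sum with the median, 20.9 kcal/mol, is 0.4 kcal/mol off, within the allowance. This step is itself among the 106 steps counted.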